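`COC(=O)[C:7]1=[C:3](C(OC)OC)[C@@H:6]2O[C@H:4]1[CH:5]=[CH:9]2`

The bonds that have to break are C6-C9 and C4-C5, and no bond forms between atoms that were apart, in the reaction `COC(=O)[C:7]1=[C:3](C(OC)OC)[C@@H:6]2O[C@H:4]1[CH:5]=[CH:9]2>>COC(=O)[c:7]1[c:3](C(OC)OC)[cH:6]o[cH:4]1.[CH:9]#[CH:5]`. The remaining changes concern atoms that stay joined. C6-C3 rises to a double bond and C7-C4 rises to a double bond, while C3-C7 drops to a single bond. C5-C9 passes from a double bond to a triple bond.

The reactant is bicyclic: a six-membered carbon ring is spanned by a single oxygen atom as a bridge. Going round the carbon ring, the atoms are C7, C3, C6, C9, C5 and C4, and the oxygen links C6 to C4. C7 bears the methyl ester group and C3 the dimethoxymethyl group. C5 and C9 carry one hydrogen each and no other group. The oxygen stays bonded to C6 and to C4 throughout, so the atoms C7, C3, C6, the oxygen and C4 make up the five-membered ring of the furan `COC(=O)c1cocc1C(OC)OC`. C5 and C9 leave as acetylene, `C#C`. Neither the ester group nor the dimethoxymethyl group has a bond among those that change.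

As drawn, from left to right, this step is a retro-Diels-Alder loss of an alkyne from a 7-oxanorbornadiene to a furan.

The two bonds that break differ as drawn: C6 is bonded to C3, which bears the dimethoxymethyl group, and C4 is bonded to C7, which bears the ester group. Several things are open. How high is the barrier of this step? Where along the path does the transition state lie? Do C6-C9 and C4-C5 change together or one after the other? And how do the energies of the two ends of the path compare?

Unless something else is named, an energy here is an electronic energy at B3LYP-D3(BJ)/def2-SVP in the gas phase, and a barrier is counted from the minimum at the reactant end of the path. The bond orders are of Wiberg's kind, in the IAO basis and the charges are IAO charges.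

The atoms to watch along the path are the two bridge carbons and their bonds to C6 and C4, followed by length and by bond order. 2% into the stretch of the path in which the bonds change, the electronic energy at B3LYP-D3(BJ)/def2-SVP in the gas phase stands at 6.0 kcal/mol above the minimum at the reactant end of the path; C6-C9 is 1.67 Å long (bond order 0.90), C4-C5 is 1.63 Å long (0.92).

The next place to look at is the top of the path. In the calculation the step has a barrier of 37.5 kcal/mol in electronic energy above the minimum at the reactant end of the path at B3LYP-D3(BJ)/def2-SVP in the gas phase. Beside it stands a barrier of 41.9 kcal/mol in electronic energy above the minimum at the reactant end of the path at ωB97M-V/def2-TZVP//B3LYP-D3(BJ)/def2-SVP in the gas phase.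

Its position on the path comes next. The transition state comes at 52% of the stretch of the path in which the bonds change, and judged by how far the bond changes have come, the transition state is central.

How do the two breaking bonds compare in their timing? C6-C9 reaches half of its change at 43% of the stretch of the path in which the bonds change, and C4-C5 reaches half of its change at 48% of that stretch. The path runs in one stage.

Beyond the transition state the same two bonds remain the ones to look at. 77% into the stretch of the path in which the bonds change, the electronic energy at B3LYP-D3(BJ)/def2-SVP in the gas phase stands at 30.2 kcal/mol above the minimum at the reactant end of the path; C6-C9 is 2.42 Å long (bond order 0.12), C4-C5 is 2.36 Å long (0.14). At 77% of that stretch the path is not yet at its end: the energy there lies 19.5 kcal/mol above the minimum at the product end of the path. The step has a 10.7 kcal/mol reaction energy in electronic energy between the minima at the two ends of the path at B3LYP-D3(BJ)/def2-SVP in the gas phase.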